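Note to self, bonds to make and break in `CC(C)(C)/[CH:2]=[CH:5]/[CH2:8][SiH2:7]C>>CC(C)(C)[C@@H:2]([SiH2:7]C)[CH:5]=[CH2:8]`: Si7-C2 forms and Si7-C8 breaks. C5-C2 drops to a single bond, and C8-C5 rises to a double bond. Reading the drawing, silicon carries a methyl group and two hydrogens on both sides of the arrow. C2 bears the tert-butyl group and starts as an alkene carbon, while C8 starts as a methylene end joined to silicon and finishes as the terminal alkene carbon. So silicon travels from one end of the three-carbon chain to the other, and C2 in the product holds four different groups: hydrogen, the tert-butyl group, the silyl group and the vinyl group. The step drawn here, read from left to right, is a 1,3-silyl shift of an allylsilane.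

The saddle point and the minima on both sides were optimised at B3LYP-D3(BJ)/def2-SVP in the gas phase, and every other level in these notes is a single point on those structures. Open questions: how high is the barrier for this silicon shift? What is the reaction energy between the two ends? How far do those numbers differ from level to level?

What follows is electronic energy at B3LYP-D3(BJ)/def2-SVP in the gas phase, with each barrier counted from the reactant at its lowest located minimum, wherever nothing else is named. For the silicon shift, the calculation gives a 51.5 kcal/mol barrier at B3LYP-D3(BJ)/def2-SVP in the gas phase, in electronic energy, above the reactant at its lowest located minimum. The product comes with a reaction energy of 4.4 kcal/mol at B3LYP-D3(BJ)/def2-SVP in the gas phase, in electronic energy, between the reactant and the product, each at its lowest located minimum.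

Now keep the functional and swap the basis set. The single point on the saddle point yields a 51.1 kcal/mol barrier at B3LYP-D3(BJ)/6-31G(d)//B3LYP-D3(BJ)/def2-SVP in the gas phase, in electronic energy, above the reactant at its lowest located minimum. For the two ends, the same basis set gives a reaction energy of 4.4 kcal/mol at B3LYP-D3(BJ)/6-31G(d)//B3LYP-D3(BJ)/def2-SVP in the gas phase, in electronic energy, between the reactant and the product, each at its lowest located minimum. Going from B3LYP-D3(BJ)/def2-SVP to B3LYP-D3(BJ)/6-31G(d)//B3LYP-D3(BJ)/def2-SVP, in electronic energy in the gas phase, moves the barrier, counted from the reactant at its lowest located minimum, by 0.4 kcal/mol: the two values count as about the same.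

Next, a second functional on that basis set. The silicon shift here faces a 49.2 kcal/mol barrier at M06-2X/6-31G(d)//B3LYP-D3(BJ)/def2-SVP in the gas phase, in electronic energy, above the reactant at its lowest located minimum. The two ends stand at a reaction energy of 4.0 kcal/mol at M06-2X/6-31G(d)//B3LYP-D3(BJ)/def2-SVP in the gas phase, in electronic energy, between the reactant and the product, each at its lowest located minimum. Going from B3LYP-D3(BJ)/def2-SVP to M06-2X/6-31G(d)//B3LYP-D3(BJ)/def2-SVP, in electronic energy in the gas phase, lowers the barrier, counted from the reactant at its lowest located minimum, by 2.3 kcal/mol.

Back to the basis set of the optimisation, with a different functional. Here the saddle point stands at a 51.9 kcal/mol barrier at ωB97X-D/def2-SVP//B3LYP-D3(BJ)/def2-SVP in the gas phase, in electronic energy, above the reactant at its lowest located minimum. The product comes with a reaction energy of 4.4 kcal/mol at ωB97X-D/def2-SVP//B3LYP-D3(BJ)/def2-SVP in the gas phase, in electronic energy, between the reactant and the product, each at its lowest located minimum. Going from B3LYP-D3(BJ)/def2-SVP to ωB97X-D/def2-SVP//B3LYP-D3(BJ)/def2-SVP, in electronic energy in the gas phase, moves the barrier, counted from the reactant at its lowest located minimum, by 0.4 kcal/mol: the two values count as about the same.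

Final entry in these notes, with functional and basis set both changed. The silicon shift now faces a 46.7 kcal/mol barrier at PBE0-D3(BJ)/def2-TZVP//B3LYP-D3(BJ)/def2-SVP in the gas phase, in electronic energy, above the reactant at its lowest located minimum. For the two ends, this single point gives a reaction energy of 4.7 kcal/mol at PBE0-D3(BJ)/def2-TZVP//B3LYP-D3(BJ)/def2-SVP in the gas phase, in electronic energy, between the reactant and the product, each at its lowest located minimum. Going from B3LYP-D3(BJ)/def2-SVP to PBE0-D3(BJ)/def2-TZVP//B3LYP-D3(BJ)/def2-SVP, in electronic energy in the gas phase, lowers the barrier, counted from the reactant at its lowest located minimum, by 4.8 kcal/mol.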